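Begin with what the forecaster could see, and what it could not. It saw the structures, the bonds that change, the level and the medium, and it saw no number from the calculation: no energy, no distance, no charge. You start from the same place, so look at the reaction as drawn: `Clc1ccc([N:7]=[N+:5]=[N-:1])cc1.CN(C)[CH:9]=[CH2:2]>>CN(C)[C@@H:9]1[N:1]=[N:5][N:7](c2ccc(Cl)cc2)[CH2:2]1`. As drawn, from left to right, this step is a 1,3-dipolar cycloaddition of an azide to an alkene. Partner A is `[N-:1]=[N+:5]=[N:7]c1ccc(Cl)cc1`, which bears N1, N5 and N7, and partner B is `[CH2:2]=[CH:9]N(C)C`, which bears C2 and C9.

Read the atoms off the drawing before you do anything else. In partner A, N5 stands in the middle of the chain of three nitrogens, N7 carries the chlorophenyl ring, and N1 is the free end. In partner B, C9 carries the dimethylamino group and C2 is the methylene end. N7-C2 and N1-C9 are the two new bonds, and a ring of five atoms closes.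

What would you make of that with nothing but the drawing? The forecaster reasoned that the dimethylamino group on C9 pushed electron density onto C2, and that C2 would be the nucleophilic carbon. It reasoned that N1 was the end that normally took a nucleophile, and that N7 was the less electrophilic end of the azide. It thought that joining C2 to N7 and C9 to N1 was the poorer electronic match of the two possible pairings, and it expected a barrier raised somewhat on that account. The forecaster expected N7-C2 to be well advanced at the transition state, while N1-C9 should stay looser. It reasoned that charge separation in the partly formed ring would drive that gap. The forecaster concluded that one advanced bond and one looser bond would put the transition state in the middle of the path.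

Now open the calculation, and take the geometry before any energy. One convention comes in at this point: by bond order is meant the Wiberg bond order in the IAO basis, by charge the IAO charge, at B3LYP-D3(BJ)/def2-SVP.

What does the new bond at the aryl nitrogen look like? The optimised structure of the transition state has an N7-C2 distance of 2.07 Å at the transition state. The forecast of 2.05 Å for N7-C2 turned out 0.02 Å too short, which counts as a hit.

Turn to the bond at the free end of the azide. There the same structure has an N1-C9 distance of 2.21 Å. The forecast of 2.35 Å for N1-C9 turned out 0.14 Å too long, which counts as a hit. N1-C9 at the transition state, 2.21 Å, is longer than N7-C2, 2.07 Å.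

Where do these bonds finish? The product end of the path has an N7-C2 distance of 1.45 Å at the product end of the path and an N1-C9 distance of 1.50 Å.

How far have the bonds come, then, when you count by bond order instead of by distance? The bond order of N1-C9 at the transition state, 0.32, is smaller than that of N7-C2, 0.38. The bonds within the partners come out with an N7-N5 bond order of 1.33 at the transition state, a C2-C9 bond order of 1.43 and an N1-N5 bond order of 2.06. N7-C2 stands at 39% of its change in bond order, and N1-C9 stands at 34% of its change in bond order. The two forming bonds have made 37% of their change in bond order on average. N7-C2 and N1-C9 are about equally far along at the transition state. The blind forecast that the transition state would be central does not hold: the transition state is early.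

Next, the frontier orbitals of the two separate molecules. For the azide the calculation places the HOMO of partner A at -6.4 eV at B3LYP-D3(BJ)/def2-SVP and the LUMO of partner A at -1.3 eV at B3LYP-D3(BJ)/def2-SVP. For the other molecule it places the HOMO of partner B at -5.3 eV at B3LYP-D3(BJ)/def2-SVP and the LUMO of partner B at 1.1 eV at B3LYP-D3(BJ)/def2-SVP. The gap from the HOMO of partner B to the LUMO of partner A at B3LYP-D3(BJ)/def2-SVP, 3.9 eV, is smaller than the gap from the HOMO of partner A to the LUMO of partner B at B3LYP-D3(BJ)/def2-SVP, 7.5 eV.

Which way does charge cross between the two molecules? Partner B has given up 0.20 e of charge at the transition state, and partner A has taken up 0.20 e of charge at the transition state.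

Only now do you need energies, and they come with their own convention: the level is PBE0-D3(BJ)/def2-TZVP//B3LYP-D3(BJ)/def2-SVP in the gas phase, the energies are given in electronic energy and a barrier is counted from the complex of the two partners, unless something else is named. What does the step as a whole give? Between its two ends the calculation finds a reaction energy of -21.8 kcal/mol in electronic energy between the minima at the two ends of the path at PBE0-D3(BJ)/def2-TZVP//B3LYP-D3(BJ)/def2-SVP in the gas phase. And what lies between those ends? The path runs in one stage.

How does a continuum medium touch the barrier? Take the polar case: going from the gas phase to the SMD (solvation model based on density) continuum model of acetonitrile at B3LYP-D3(BJ)/def2-SVP, in electronic energy, moves the barrier, counted from the separated molecules, by 0.5 kcal/mol: the two values count as about the same. Now take the other solvent: going from the gas phase to the SMD (solvation model based on density) continuum model of toluene at B3LYP-D3(BJ)/def2-SVP, in electronic energy, moves the barrier, counted from the separated molecules, by 0.7 kcal/mol: the two values count as about the same.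

So how high is the climb in the gas phase, across the functionals? Keeping the structures of the saddle point and of the minima on both sides as B3LYP-D3(BJ)/def2-SVP gave them, the barrier in electronic energy above the complex of the two partners in the gas phase is 24.4 kcal/mol at B3LYP-D3(BJ)/def2-SVP, 28.7 kcal/mol at ωB97M-V/def2-TZVP, 28.2 kcal/mol at ωB97X-D/6-311+G(d,p), 28.8 kcal/mol at ωB97X-D/def2-SVP and 24.7 kcal/mol at PBE0-D3(BJ)/def2-TZVP. The blind forecast of 17.0 kcal/mol for the barrier in electronic energy above the complex of the two partners at PBE0-D3(BJ)/def2-TZVP//B3LYP-D3(BJ)/def2-SVP in the gas phase turned out 7.7 kcal/mol too low.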